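Acetaldehyde oxime, `C/[CH:8]=N/O`, carries on its carbon C8 a methyl group, the hydrogen H8 and a double bond to the oxime nitrogen, which bears a hydroxyl group. Isocyanic acid, `[NH:5]=[C:3]=O`, has at its central carbon C3 a double bond to oxygen and a double bond to N5, and N5 bears one hydrogen. The step as drawn is `C/[CH:8]=N/O.O=[C:3]=[NH:5]>>C/[C:8](=N/O)[NH:5][CH:3]=O`. A carbon-hydrogen bond forms, a carbon-nitrogen bond forms, a carbon-hydrogen bond breaks and a carbon-nitrogen double bond becomes a single bond: this pattern the step shares with the other members of its class, steps that start from two molecules, all from a public data set, all recomputed alike. The sorting looks at the changing bonds and at which of them share an atom, at nothing beyond in the molecules; the members hold up to 9 non-hydrogen atoms. No formal charge is drawn on any atom, and neither reactant contains a ring. C8 and H8 come from the oxime, C3 and N5 from isocyanic acid. The C8-H8 bond breaks, and H8 passes to C3, where the new bond C3-H8 forms. The new bond N5-C8 joins the two molecules, and N5-C3 drops to a single bond. At the saddle point C8, H8, C3 and N5 form a ring of four atoms. New in the product, `C/[C:8](=N/O)[NH:5][CH:3]=O`, is a formyl group on N5: C3 now bears the former H8 and its oxygen, N5 bears C3, C8 and its hydrogen, and C8 bears N5 in place of H8. The geometries come from B3LYP-D3(BJ)/def2-SVP; the barriers, electronic energies in the gas phase, count from the separated molecules. -1.3 kcal/mol: by so much this step's barrier moves from M06-2X/def2-TZVP, 76.3 kcal/mol, to ωB97M-V/def2-TZVP, 75.0 kcal/mol. In its class, 32 steps computed alike, the same change comes to +0.1 kcal/mol in the median and to between -1.1 kcal/mol and +0.7 kcal/mol in eight of ten: this step lies under the lower end of that span. A small median move, +0.1 kcal/mol: the allowance is what to mind; for a next step computed alike expect the barrier at ωB97M-V/def2-TZVP within 1.2 kcal/mol of its barrier at M06-2X/def2-TZVP plus the class's median: the sum lay that near in eight of ten or more of the steps counted. If nothing is added, this step's barrier at M06-2X/def2-TZVP is 1.3 kcal/mol off the one at ωB97M-V/def2-TZVP; the class's median added gives a sum of 76.4 kcal/mol, 1.4 kcal/mol away: outside the allowance; on this step the median added makes the miss larger, not smaller. This step belongs to the 32 steps counted.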